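I start with what the drawing offers: `[CH:3]#[CH:4].C1CC1O[BH:7]OC1CC1>>C1CC1O[B:7](OC1CC1)[CH:3]=[CH2:4]`. Two molecules stand on the left. The one holding C3 and C4 is acetylene, the plain two-carbon alkyne. C3 and C4 are joined by a triple bond, and each of them carries one hydrogen and nothing else. Neither carbon bears a substituent, and the two ends of this alkyne are alike as drawn. The other molecule is built around boron. B7 carries H7 and two oxygens, three atoms in all. Each of those oxygens links on to a cyclopropyl group. A cyclopropyl group is a three-membered carbon ring, and this molecule holds two of them. Next to the reacting boron, then, stand two cyclopropyloxy groups, one on each side of the hydrogen in the drawing. Every atom on B7 is oxygen or hydrogen. The step drawn here, read from left to right, is a hydroboration of an alkyne by a free monomeric borane, boron and hydrogen adding to one side over four centres.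

Now the bookkeeping, atom by atom, the way I would check any scheme. The bond C3-B7 forms, and this puts boron on one carbon of the alkyne. The bond C4-H7 forms, and this puts the hydrogen that boron carried on the other carbon. The bond B7-H7 breaks. That makes two bonds that form and one that breaks, all in the same step. C3-C4 is drawn as a triple bond on the left and as a double bond on the right. On the right, C3 carries boron and its own hydrogen. C4 carries its own hydrogen and the former H7, which makes it a methylene end. The product is a single molecule, with a two-carbon alkene chain on boron. The two ends of the alkyne are alike, so the choice of C3 as the carbon that takes boron is a matter of labels and gives the same product. B7 keeps both of its oxygens, and both cyclopropyl groups come through the step as drawn, with their rings intact.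

How far a bond has come means the share that it has made of its change in Wiberg bond order between the path's two ends; energies are electronic, at B3LYP-D3(BJ)/def2-SVP, in the gas phase, counted from the complex of the two partners. 35.3 kcal/mol up to the saddle point, -48.2 kcal/mol from end to end of the path. The saddle point in numbers: C3-B7 1.78 Å (bond order 0.53), C4-H7 1.75 Å (bond order 0.17) and B7-H7 1.27 Å (bond order 0.69). There the three forming and breaking bonds have come 33% of their way on the mean; in its class, 92 steps computed alike, the median is 28% and eight of ten lie between 21% and 34%: this step lies at the upper edge of that span, within a point of its end. Halved at the median of their reaction energies, -48.9 kcal/mol, these steps show a median of 26% at the saddle points of the more downhill half and of 29% in the other half: 3 points apart, the more downhill half the less far along, but step by step the tie is weak (a correlation of +0.27 between reaction energy and progress; under +0.50): in this class the two halves do not part clearly; this step is of the less downhill half. The 167 classes computed alike, cut in three by their median reaction energies: in the most downhill third (-107.9 kcal/mol to -35.0 kcal/mol) the classes' saddle points lie at a median of 26%, in the middle third at 39%, in the third at the uphill end (-7.8 kcal/mol to +38.4 kcal/mol) at 51%; this step's class, at -48.9 kcal/mol, is of the first third; for related steps textbooks know this direction, the more downhill the earlier the saddle point, as the Hammond postulate. A next step of this step's class has 7 points to allow for around the class's median: eight of ten or more of its steps keep within that.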